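`C[C:9]#[N+:3][CH2-:8].C[C:6](Oc1ccccc1)=[CH2:5]>>C[C:9]1=[N:3][CH2:8][CH2:5][C@:6]1(C)Oc1ccccc1`

`C[C:9]#[N+:3][CH2-:8].C[C:6](CC#N)=[CH2:5]>>C[C:9]1=[N:3][CH2:8][CH2:5][C@@:6]1(C)CC#N`

The two reactions drawn here belong to one class: read from left to right, each is a 1,3-dipolar cycloaddition of a nitrile ylide to an alkene.

The single change between the two structures is the group on C6 of the alkene: the phenoxy member carries an oxygen-linked benzene ring there, and the cyanomethyl member carries a methylene unit that ends in a cyano group. Both members share one nitrile ylide, in which N3 bears a formal positive charge, C8 is a methylene end with a formal negative charge, and C9 carries a methyl group and is triply bonded to N3. Each alkene has a terminal methylene carbon, C5, doubly bonded to C6, and C6 also bears a methyl group. In each reaction two bonds form, C9-C6 and C8-C5, and no bond breaks. C6-C5 drops to a single bond. The changed group sits directly on C6, an atom that gains a bond. Each product contains a five-membered ring with one nitrogen. In that ring, C9 is doubly bonded to N3, and C8 and C5 are adjacent methylene units. C6 is a ring carbon that bears the methyl group, the changed group, C5 and C9.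

No lower barrier is named where the two lie within 1.0 kcal/mol; every barrier below is an electronic energy at B3LYP-D3(BJ)/def2-SVP; a barrier means, for both members, the height above the separated molecules; both media use one set of geometries, optimised in the gas phase.

In the gas phase the calculation gives 6.5 kcal/mol for the phenoxy member and 2.5 kcal/mol for the cyanomethyl member; between the two lies a gap of 4.0 kcal/mol, the cyanomethyl member being the lower.

In a conductor-like polarizable continuum model of toluene one finds a barrier of 7.5 kcal/mol for the phenoxy member and of 3.9 kcal/mol for the cyanomethyl member, a gap of 3.6 kcal/mol with the cyanomethyl member as the lower.

Going from the gas phase to the conductor-like model of toluene, the barrier of the phenoxy member moves by +1.0 kcal/mol, that of the cyanomethyl member by +1.4 kcal/mol; the cyanomethyl member's barrier less the phenoxy member's makes a gap of -4.0 kcal/mol before the change and of -3.6 kcal/mol after, a move of 0.4 kcal/mol.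

Across 84 counted pairs of 96 reactions in this class, a gap moves by 0.3 kcal/mol in the median where a barrier moves by 1.1 kcal/mol (sizes alone), and by 0.5 kcal/mol or less in eight pairs of ten; taken over the 57 pairs whose gap is called in the gas phase: the same order in the conductor-like model of toluene in 55, the other order in none, too close to call in 2; the class's count takes in this pair too.

For a further pair of this class, the estimate of the gap in the conductor-like model of toluene is the gap in the gas phase, to within 0.5 kcal/mol in eight cases of ten; the barriers themselves move at least twice as far: 1.1 kcal/mol in the median against 0.3 kcal/mol; these numbers are on the change of medium alone, not on how true the continuum model is.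

Here the gap moves by 0.4 kcal/mol, which is within the allowance of 0.5 kcal/mol; the pair's order holds: the cyanomethyl member has the lower barrier in the gas phase and in the conductor-like model of toluene.

How often such an estimate holds was counted on some computed cases of the class; for further cases it may hold less often.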